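`CC(=O)[N-:4]/[N+:8](C)=[N:3]/C.C1CC1[CH:6]=[CH2:2]`

The two reactions differ in one group, the one on C6 of the alkene: a cyclopropyl group in `C=CC1CC1`, attached through a ring carbon, and a methoxymethyl group in `C=CCOC`, attached through a methylene carbon that bears the oxygen. The other partner, `C/[N:3]=[N+:8](\C)[N-:4]C(C)=O`, is the same in both. In this shared partner, N8 stands between N3 and N4; N4 carries the acetyl group, while N3 and N8 carry a methyl group each. For the cyclopropyl member, the labelled step is `CC(=O)[N-:4]/[N+:8](C)=[N:3]/C.C1CC1[CH:6]=[CH2:2]>>CC(=O)[N:4]1[N:8](C)[N:3](C)[C@@H:6](C2CC2)[CH2:2]1`. In both members N3-C6 and N4-C2 form, while N3-N8 and C6-C2 each drop to a single bond. The varied group therefore stands directly on an atom that gains a bond, and C2, the other alkene carbon, carries no substituent.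

How high is the barrier with each group on C6? How do the two new bonds stand at each transition state, and where does each step end? Energies are given in electronic energy at ωB97M-V/def2-TZVP//B3LYP-D3(BJ)/def2-SVP in the gas phase, unless something else is named, and a barrier is counted from the separated molecules. The members are compared by their endo transition states, and the exo ones are left out. With the group on C6 exchanged, from the cyclopropyl member to the methoxymethyl member the barrier in electronic energy above the separated molecules at ωB97M-V/def2-TZVP//B3LYP-D3(BJ)/def2-SVP in the gas phase goes down by 3.2 kcal/mol, from 15.3 kcal/mol to 12.1 kcal/mol.

The group sits on C6, and the new bond at that atom is N3-C6. Its counterpart, N4-C2, forms at the unsubstituted alkene carbon. Bond orders are Wiberg bond orders in the IAO basis, at B3LYP-D3(BJ)/def2-SVP. Which of these two bonds has come further in each member? N4-C2 and N3-C6 are about equally far along at the transition state of the cyclopropyl member, and at the transition state of the methoxymethyl member, N4-C2 and N3-C6 are about equally far along. How do the members compare in the progress of each bond and in the evenness of the two? The two members are about the same in the mean share of their change in bond order that the two forming bonds have made, the share of its change in bond order that N3-C6 has made, the share of its change in bond order that N4-C2 has made and the synchronicity, all at the transition state.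

Each step closes a ring, giving `CC(=O)N1C[C@H](C2CC2)N(C)N1C` in the cyclopropyl member and `COC[C@@H]1CN(C(C)=O)N(C)N1C` in the methoxymethyl member. At the end of the step, the reaction energy in electronic energy between the separate, relaxed molecules of the two sides at ωB97M-V/def2-TZVP//B3LYP-D3(BJ)/def2-SVP in the gas phase for the cyclopropyl member, -48.6 kcal/mol, and that for the methoxymethyl member, -49.3 kcal/mol, are about the same. A second reading of the two barriers comes from the level of the geometries: the barrier in electronic energy above the separated molecules at B3LYP-D3(BJ)/def2-SVP in the gas phase for the cyclopropyl member, 7.7 kcal/mol, is higher than that for the methoxymethyl member, 3.4 kcal/mol.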